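`C=[C:12]([N:9](C)C)[CH:13](N)[C:1]#N>>C=[C:12]=[CH:13]N.C[N:9](C)[C:1]#N` is the first reaction, and `C[C:6]#[C:3][CH2:8][CH2:10]C>>C[C-:6]=[C:3]=[CH+:8].C[CH3:10]` is the second reaction. Which of the two stands higher in free energy, the aminonitrile that comes apart into an aminoallene and dimethylcyanamide or the six-carbon alkyne that comes apart into ethane and a four-carbon fragment with formal charges, and how far apart do their barriers lie?

Nothing in either drawing is taken on trust here, so each atom gets counted. Begin with the first reaction. Its reactant, `C=[C:12]([N:9](C)C)[CH:13](N)[C:1]#N`, has nine heavy atoms: six carbons and three nitrogens. C12 is the hub of the molecule. It carries a terminal methylene group through a double bond, the dimethylamino nitrogen N9 through a single bond, and C13 through a single bond. C13 in turn carries one hydrogen, a primary amino group and the cyano carbon C1, whose triple bond to nitrogen ends the chain. Two nitrogens thus sit on neighbouring carbons, N9 on C12 and the amino nitrogen on C13.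

Four bonds change: two break, one forms, and one goes from single to double. N9-C12 breaks, which takes the dimethylamino nitrogen off the alkene carbon. C13-C1 breaks, which takes the cyano group off C13. N9-C1 forms, and the two departing groups are now one molecule: `C[N:9](C)[C:1]#N`, dimethylcyanamide, with N9 bonded straight to the cyano carbon. What stays is a row of three carbons. C13-C12 rises to a double bond. With the methylene double bond still in place, the product `C=[C:12]=[CH:13]N` is an allene with the amino group on its C13 end. The two methyl groups on N9, the cyano triple bond and the amino group all come through as they were. N9, C1, C13 and C12 are the reacting atoms, and at the transition state they form a ring of four atoms.

Now the second reaction. Its reactant, `C[C:6]#[C:3][CH2:8][CH2:10]C`, is a chain of six carbons with a triple bond between C6 and C3, and it contains carbon and hydrogen alone. A methyl group caps the C6 end. Past C3 comes C8, a methylene carbon, then C10, a second methylene carbon, then a closing methyl group. H8 is one of the two hydrogens on C8.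

Two bonds break here, both at C8. C8-H8 breaks, and C10-C8 breaks, which severs the chain between the two methylene carbons. C10-H8 forms. H8 has then passed from C8 to C10, and the ethyl end of the chain leaves as `C[CH3:10]`, ethane. On the other fragment, C3-C6 drops to a double bond and C8-C3 rises to a double bond. The product `C[C-:6]=[C:3]=[CH+:8]` has C6, C3 and C8 joined by two double bonds, a formal plus on C8, a formal minus on C6, and the methyl group still on C6. At the transition state three of the five named atoms form a ring, and a bond that changes lies outside it.

A sceptic checks the balance before going on. The nine heavy atoms of the first reactant reappear as four in the allene and five in dimethylcyanamide. The six of the second reactant reappear as four in the fragment with the formal charges and two in ethane. Nothing has gone missing on either side.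

Side by side, the two drawings share a good deal. Each reaction starts from one neutral molecule and ends with two. Each ends with three carbons in a row joined by two double bonds. In each, two bonds break and one forms. In each, one atom leaves its carbon for a new partner, and that partner is the very atom that leaves the chain, carrying the newcomer away with it.

The contrasts are as plain. The first reaction has three nitrogens and the second has none. The atom that travels is a carbon in the first reaction and a hydrogen in the second. The new bond joins nitrogen to carbon in the first reaction and carbon to hydrogen in the second. Both products of the first reaction are drawn with no formal charges, and one product of the second reaction carries a plus and a minus. The ring at the transition state counts four atoms in the first reaction and three in the second. The drawings alone put no weight on any of these.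

For the pairing itself, one or more of the bonds that form or break in the second reaction end at a hydrogen atom, in the first reaction none does; both start from one molecule and end as more than one; the two are paired because their electronic barriers lie within 5.0 kcal/mol, their heavy atoms within three, they share no molecule and are not of one class.

All barriers here stand at ωB97M-V/def2-TZVP on geometries from B3LYP-D3(BJ)/def2-SVP in the gas phase; each barrier is counted from the minimum at the reactant end of the path. Temperature 298.15 K; zero-point and thermal terms from a frequency calculation at B3LYP-D3(BJ)/def2-SVP.

The barrier of the first reaction, kind by kind, in kcal/mol: 91.8 (electronic energy), 88.4 (with zero-point energy), 88.6 (enthalpy), 88.4 (free energy, harmonic, 1 atm), 88.3 (free energy, low modes after Grimme, 1 M).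

The second reaction's barrier in kcal/mol: electronic energy 92.0; with zero-point energy 86.4; enthalpy 86.8; free energy (harmonic, 1 atm) 86.4; free energy (low modes after Grimme, 1 M) 86.3.

Each drawing has one molecule on its left side and two on its right. From 1 atm to 1 M neither free-energy barrier moves: in each reaction one species becomes one saddle point. What is left of the last step once the standard state is set aside, -0.1 in the first reaction and -0.1 kcal/mol in the second, is the low modes' treatment after Grimme.

The two barriers, within 1.0 kcal/mol of each other in electronic energy, lie 2.0 kcal/mol apart in free energy (low modes after Grimme, 1 M), the first reaction's the higher. Zero-point energy changes the first reaction's barrier less the second's by +2.2, the step to enthalpy by -0.2, the step to free energy by +0.2 and the last step by 0.0 kcal/mol: +2.2 kcal/mol in all, from -0.2 kcal/mol in electronic energy to +2.0 kcal/mol in free energy (low modes after Grimme, 1 M); a plus raises the first reaction's barrier against the second's. The largest of the four parts is that of zero-point energy; in 81 of every 100 pairs of this kind (a hydrogen at the changing bonds in one reaction alone; both from one molecule to more than one) drawn as this one is, computed alike, in which one step leads at all, the same step leads. Adding zero-point energy moves the second reaction's barrier by -5.6 and the first reaction's by -3.4 kcal/mol: the second reaction's step is the lower by 2.2 kcal/mol.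

C8-H8 joins one hydrogen to C8, the methylene carbon that stands between the triple bond and C10 in the second reaction as drawn. The first reaction has eleven modes above 2,500 cm-1 in the reactant and eleven at the saddle point; the second has ten and nine; in both the first count equals the number of bonds to hydrogen atoms; the second reaction has one such mode fewer at its saddle point and one bond to hydrogen that breaks, C8-H8; the first reaction has none fewer and none that breaks. With the stretches of bonds to hydrogen set apart from everything else, the first reaction's zero-point step has -0.2 from the modes above 2,500 cm-1 and -3.2 kcal/mol from all other modes together, the second's -4.2 and -1.4 kcal/mol: the part of the modes above 2,500 cm-1 is the lower in the second reaction, by 4.0 kcal/mol. Here the pair has its one travelling hydrogen in the second reaction, and the zero-point step is the lower where a hydrogen is among the atoms whose bonds form or break, as in 82 of 100 pairs of this kind; here every pair of the kind is counted, whichever step leads, and only the two zero-point steps are compared. In the second reaction one stretch of a bond to hydrogen, a mode above 2,500 cm-1, is there in the reactant and not at the saddle point: that of the bond that breaks; its zero-point energy comes off the barrier; of the 4.0 kcal/mol that the modes above 2,500 cm-1 put between the two zero-point steps, all other modes together take back 1.8 kcal/mol.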